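`C1CO[B:4]([CH2:2][CH:8]=[CH2:7])O1.FC(F)C[CH:6]=[O:3]`

The ring in which the bonds change holds six atoms, B4, C2, C8, C7, C6 and O3, and they are brought together by the two partners of the reaction `C1CO[B:4]([CH2:2][CH:8]=[CH2:7])O1.FC(F)C[CH:6]=[O:3]>>FC(F)C[C@@H:6]([CH2:7][CH:8]=[CH2:2])[O:3][B:4]1OCCO1`. The step drawn here, read from left to right, is an allylboration of an aldehyde. On the left, B4 stands in a five-membered ring with two oxygen atoms and the two carbons that link them, and its third bond goes to C2, the methylene end of a three-carbon chain whose double bond joins C8 and C7. The second partner is an aldehyde: C6 carries a hydrogen, a double bond to O3 and a chain that ends in a carbon with two fluorines. Reading across the arrow, C7-C6 is a new bond, B4-O3 is a new bond, and C2-B4 is lost. C8-C2 rises to a double bond, while C7-C8 and O3-C6 each drops to a single bond. In the drawn product, O3 links C6 to B4, and C6 is a stereocentre bearing the chain that ends in the terminal double bond. The five-membered ring around B4 is the same on both sides of the arrow.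

For the path that joins these structures, energies are given in electronic energy at B3LYP-D3(BJ)/def2-SVP in the gas phase, unless something else is named, and a barrier is counted from the complex of the two partners. Bond orders are Wiberg bond orders in the IAO basis. The atoms to watch are C7 and C6, B4 and O3, and C2 with B4. 2% into the stretch of the path in which the bonds change, the electronic energy at B3LYP-D3(BJ)/def2-SVP in the gas phase stands at 10.1 kcal/mol above the complex of the two partners; C7-C6 is 2.99 Å long (bond order 0.02), B4-O3 is 2.21 Å long (0.16), C2-B4 is 1.60 Å long (0.93).

Where does the transition state lie? The transition state comes at 56% of the stretch of the path in which the bonds change. Judged by how far the bond changes have come at the transition state, 40% on average (under 40% early, over 60% late), the transition state is central; the per cent of the stretch says where it lies on the way, which is another measure. The transition state carries a barrier of 17.6 kcal/mol in electronic energy above the complex of the two partners at B3LYP-D3(BJ)/def2-SVP in the gas phase. Beside it the calculation places a barrier of 20.2 kcal/mol in electronic energy above the complex of the two partners at ωB97M-V/def2-TZVP//B3LYP-D3(BJ)/def2-SVP in the gas phase. At the transition state the six reacting atoms lie in a boat.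

How do C7-C6, B4-O3 and C2-B4 stand at that saddle point? 56% into the stretch of the path in which the bonds change, the electronic energy at B3LYP-D3(BJ)/def2-SVP in the gas phase stands at 17.6 kcal/mol above the complex of the two partners; C7-C6 is 2.30 Å long (bond order 0.29), B4-O3 is 1.54 Å long (0.71), C2-B4 is 1.76 Å long (0.68). Which of the two new bonds has come further there? B4-O3 is further along than C7-C6 at the transition state. At the transition state, C2-B4 is less advanced than B4-O3.

Do the bonds change together or one after the other? Along the path B4-O3 changes before C2-B4. Along the path C7-C6 and C2-B4 change together. The three drawn bonds can each be placed on the path: B4-O3 reaches half of its change at 43% of the stretch of the path in which the bonds change, C7-C6 reaches half of its change at 65% of that stretch, and C2-B4 reaches half of its change at 68% of that stretch. The path runs in one stage.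

Next, the atoms to read are C7, C6 and B4. 74% into the stretch of the path in which the bonds change, the electronic energy at B3LYP-D3(BJ)/def2-SVP in the gas phase stands at 10.4 kcal/mol above the complex of the two partners; C7-C6 is 1.94 Å long (bond order 0.68), B4-O3 is 1.43 Å long (0.92), C2-B4 is 1.98 Å long (0.37). The point at 74% of that stretch is not the path's end: its energy stands 43.6 kcal/mol above the minimum at the product end of the path. Overall the calculation gives a reaction energy of -33.2 kcal/mol in electronic energy between the minima at the two ends of the path at B3LYP-D3(BJ)/def2-SVP in the gas phase.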